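I start from the drawing: `C1(Nc2c(c(C)n[nH]2)[C@@H](c2cc[c:2](OCc3cc(ccc3)C)[cH:3][cH:1]2)S[C@H]1C)=O.[CH3:7]>>[C:2]1(OCc2cc(C)ccc2)=CC=C([CH:1][C@H:3]1[CH3:7])[C@@H]1c2c(n[nH]c2NC([C@H](C)S1)=O)C`. The forecaster pictured the ring carbon C3 turning tetrahedral under the methyl radical. I check that against the labels. C3 sits in the ring between C1 and C2. C2 carries the ether oxygen. C1 carries a hydrogen. In the product C3 holds C7 and its own hydrogen. One bond forms, and that bond is C3-C7.

What happens here is an attack of a small carbon radical at a carbon of a six-membered aromatic ring.

I go back to the forecaster now. The forecaster reasoned that the ring would pay a price in this step. It reasoned that the strong new carbon-carbon bond would offset that price. The forecaster concluded that the transition state should come fairly early. The forming bond should be long there. The forecaster judged that the methyl radical would be nearly neutral in polarity. Substituent effects should stay modest. The forecaster expected the oxygen on C2 to stabilise the spin at that carbon. It assumed a reference barrier from additions of methyl to simple arenes. It reasoned that the oxygen and the stabilised adduct should take a little off that barrier. It guessed the distance of the forming bond from similar early additions.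

Now I open the calculation. The new bond comes up for me now. The calculation gives C3-C7 at 2.17 Å at the saddle point. The forecast of 2.28 Å for C3-C7 lay 0.11 Å too long. For the finished bond I get C3-C7 at 1.54 Å at the product end.

Next I turn to the two ring bonds at C3. I take C3-C1 at 1.38 Å at the reactant end and C2-C3 at 1.39 Å in the path's first minimum. Beside them stand C3-C1 at 1.41 Å at the transition state and C2-C3 at 1.42 Å in the transition state. Finally I read C3-C1 at 1.50 Å at the path's end and C2-C3 at 1.50 Å at the end of the path.

Now I need energies. For these, barriers start from the isolated molecules, as gas-phase electronic energy. Energies and coordinates rest on a neural network potential named OrbMol v2. The step as a whole comes with a reaction energy that comes to -20.4 kcal/mol between the separate, relaxed molecules of both sides. Then I ask how high the saddle point stands. I get a 5.6 kcal/mol barrier. The blind forecast of 8.0 kcal/mol for the barrier proved 2.4 kcal/mol too high. The path was traced from a single starting conformer. The potential aims to copy ωB97M-V with def2-TZVPD. One shift fitted to DFT on related steps raised the energy of the separated reactants by four tenths of a kcal/mol.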